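A: The forecaster had the drawn structures, the bonds that change, the level, the medium and the question put to it. It had no number from the calculation: no energy, no distance and no bond order.

B: Then show me the drawing.

A: The step as drawn is `COc1ccc(/[N:1]=[CH:3]/[C:7](C(F)(F)F)=[N+:9]=[N-:5])cc1>>COc1ccc(-[n:1]2[cH:3][c:7](C(F)(F)F)[n:9][n:5]2)cc1`.

A: The step drawn here, read from left to right, is a ring closure of an alpha-diazoimine to a 1,2,3-triazole.

B: Read the atoms for me.

A: N1 carries the para-methoxyphenyl ring and is doubly bonded to C3. C3 is joined to C7, and C7 bears the trifluoromethyl group. From C7 the diazo unit runs through N9 to the terminal N5. As drawn, N9 has the formal positive charge and N5 the formal negative charge. N1-N5 forms. The product carries a five-membered ring, with the aryl ring and the trifluoromethyl group still in place.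

B: What did the forecaster make of the two ends of the chain?

A: The forecaster reasoned that the para-methoxyphenyl group should leave N1 a fair nucleophile. It thought that the aryl group would leave the lone pair of N1 pointing toward the diazo terminus. It reasoned that the trifluoromethyl group would make N5 more electrophilic and would lower the barrier.

B: Did that give it a height?

A: The forecaster expected a facile closure and named one figure for the barrier.

B: And the distance between the two nitrogens at the top?

A: The forecaster pictured N1 and N5 roughly midway between their open-chain separation and the final ring bond.

B: What of the look of the transition state?

A: The forecaster reasoned that a strongly exergonic step should put the transition state before the midpoint. It argued that the bond shortening already achieved would pull the other way. The forecaster concluded that the transition state would be central.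

B: Now the calculation. How high is the climb?

A: Unless the sentence names something else, read every energy as free energy (low modes after Grimme, 1 M) at ωB97M-V/def2-TZVP on geometries from B3LYP-D3(BJ)/def2-SVP in the gas phase and every barrier as measured from the minimum at the reactant end of the path. The ring closure costs a barrier of 8.7 kcal/mol at ωB97M-V/def2-TZVP//B3LYP-D3(BJ)/def2-SVP in the gas phase, in free energy (low modes after Grimme, 1 M), above the minimum at the reactant end of the path. The blind forecast of 13.0 kcal/mol for the barrier in free energy (low modes after Grimme, 1 M) above the minimum at the reactant end of the path at ωB97M-V/def2-TZVP//B3LYP-D3(BJ)/def2-SVP in the gas phase was 4.3 kcal/mol too high.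

B: What lies beyond the top?

A: The triazole sits at a reaction energy of -22.3 kcal/mol at ωB97M-V/def2-TZVP//B3LYP-D3(BJ)/def2-SVP in the gas phase, in free energy (low modes after Grimme, 1 M), between the minima at the two ends of the path.

B: Is the top a proper saddle point?

A: The optimised structure has a single imaginary frequency of 149i cm-1.

B: Where do the two nitrogens stand?

A: In the triazole the ring bond has an N1-N5 distance of 1.35 Å at the product end of the path. At the saddle point the calculation has an N1-N5 distance of 2.35 Å at the transition state. The forecast of 2.05 Å for N1-N5 was 0.30 Å too short.

B: What about the bonds along the chain?

A: Charges are IAO charges and bond orders are Wiberg bond orders in the IAO basis, at B3LYP-D3(BJ)/def2-SVP. The chain at the saddle point carries a bond order of 1.70 for N1-C3 at the transition state, a bond order of 1.17 for C3-C7 and a bond order of 2.26 for N9-N5. The new bond stands at a bond order of 0.27 for N1-N5, and N1-N5 has made 18% of its change in bond order.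

B: And the look of the saddle point as a whole?

A: The blind forecast that the transition state would be central does not hold: this is an early transition state.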